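Which bonds have to be made and broken in `Fc1cc(F)cc([CH2:7][OH:9])c1.C[C:3](C(F)(F)F)=[O:8]>>Fc1cc(F)cc([CH:7]=[O:9])c1.C[C@@H:3](C(F)(F)F)[OH:8]`, and how far does the barrier of this step depend on the kind of calculation?

H7-C3 and H9-O8 have to be made, and H7-C7 and O9-H9 have to be broken. The step drawn here, read from left to right, is an uncatalysed transfer of two hydrogens from an alcohol to a carbonyl group.

Let us take the two molecules in turn. The alcohol is `[OH:9][CH2:7]c1cc(F)cc(F)c1`, a benzyl alcohol with a six-membered aromatic carbon ring. Two fluorines stand on that ring, each meta to the ring carbon that bears C7. C7 carries the ring, O9, H7 and a second hydrogen that has no label, and that second hydrogen stays on C7 throughout. O9 carries H9.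

The other molecule is the ketone `C[C:3](=[O:8])C(F)(F)F`. Its carbonyl carbon C3 is double-bonded to O8 and carries a methyl group and a trifluoromethyl group. As drawn, C3 has no hydrogen on it, and neither has O8.

All four bonds named above involve H7 or H9. H7 passes from C7 to C3, and H9 passes from O9 to O8. No bond forms between C7 and C3 or between O9 and O8, and the ring, its fluorines, the methyl group and the trifluoromethyl group keep their bonds.

C7-O9 rises to a double bond in the aldehyde `O=Cc1cc(F)cc(F)c1`. C3-O8 drops to a single bond in the secondary alcohol `C[C@H:3]([OH:8])C(F)(F)F`, where C3 now bears four different groups and is drawn with one configuration.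

Geometries from B3LYP-D3(BJ)/def2-SVP; on them electronic energies in the gas phase, barriers from the separated molecules. This step's barrier reads 24.9 kcal/mol at M06-2X/def2-TZVP and 25.7 kcal/mol at ωB97M-V/def2-TZVP, a move by +0.8 kcal/mol. Of its class 92 steps are computed alike: for them that move has a median of +1.3 kcal/mol, and eight of ten lie between +0.9 kcal/mol and +1.6 kcal/mol: this step lies under the lower end of that span. The barrier at M06-2X/def2-TZVP with the class's median added came within 0.4 kcal/mol of the barrier at ωB97M-V/def2-TZVP in eight of ten or more of these steps: allow for as much on a next step of the class. This step's own sum, 26.2 kcal/mol, misses its barrier at ωB97M-V/def2-TZVP by 0.5 kcal/mol: more than the allowance; taken as it is, the barrier at M06-2X/def2-TZVP misses that at ωB97M-V/def2-TZVP by 0.8 kcal/mol; this step is one of the 92 steps counted.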